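Notes to self on the cycloaddition of `C[N-:7][N+:1]#[C:2]C(F)(F)F` with `[CH2:3]=[CH:4]OC(C)=O`, forecast first and calculation after.

On seeing the structures, the forecaster thought of a dipole and an alkene closing to a five-membered ring in a single transition state. The bookkeeping can be read from the drawing: partner A is `C[N-:7][N+:1]#[C:2]C(F)(F)F`, which bears N1, C2 and N7, and partner B is `[CH2:3]=[CH:4]OC(C)=O`, which bears C3 and C4. C2 carries the trifluoromethyl group, N7 carries a methyl group, C4 bears the acetoxy oxygen and C3 is the methylene end. C2-C3 forms and N7-C4 forms, and the product is `CC(=O)O[C@H]1CC(C(F)(F)F)=NN1C`.

The forecaster reasoned that the trifluoromethyl group would pull electron density out of the dipole and make C2 its electrophilic end. It reasoned that the ester oxygen would push density toward C3, and that the same oxygen would steady any positive charge growing on C4. The main contact was therefore expected to be C2 reaching for C3, with N7 expected to close onto C4 from a greater distance. C2-C3 should then be the shorter of the two forming bonds at the transition state.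

On the barrier, the forecaster argued that a dipole carrying a withdrawing group and an alkene carrying a donor should leave a small frontier orbital gap, so the barrier should come out small for a cycloaddition. The forecaster judged the dipole to be a high-energy species, and it expected the step to release a great deal of energy since two pi bonds would be traded for two sigma bonds. A step of that kind should have its transition state early on the path, with both forming bonds still long.

Now the calculation, geometry before energy. The reacting atoms form a ring of five atoms at the saddle point, and the path runs in one stage. The optimised saddle point has C2-C3 measuring 2.30 Å at the transition state; the forecast of 2.15 Å for C2-C3 was 0.15 Å too short, which counts as a hit. The other forming bond comes with N7-C4 measuring 2.55 Å. On this nitrogen-carbon distance, the forecast of 2.55 Å for N7-C4 was exactly right, which counts as a hit. For reference, the finished ring has C2-C3 measuring 1.51 Å at the product end of the path and N7-C4 measuring 1.45 Å.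

Next question: how far have the bonds come? A convention to fix before reading anything: the bond orders are of Wiberg's kind, in the IAO basis and the charges are IAO charges, at B3LYP-D3(BJ)/def2-SVP. Bond by bond, C2-C3 stands at 24% of its change in bond order at the transition state, and N7-C4 stands at 16% of its change in bond order. Pooled, the two forming bonds have made 20% of their change in bond order on average. I also noted a synchronicity of 0.78 at the transition state. Position on the path: the blind forecast that the transition state would be early holds: the transition state is early.

What does it cost to bring the two molecules into shape? Convention for every energy in these notes: energies are given in enthalpy at ωB97M-V/def2-TZVP//B3LYP-D3(BJ)/def2-SVP in the gas phase, unless something else is named, and a barrier is counted from the separated molecules. Splitting the saddle point into its two molecules, the electronic distortion energy of partner A at B3LYP-D3(BJ)/def2-SVP in the gas phase, 10.5 kcal/mol, is larger than that of partner B, 2.2 kcal/mol. Set against that cost stands an electronic interaction energy of -13.0 kcal/mol between the two distorted partners at the transition state at B3LYP-D3(BJ)/def2-SVP in the gas phase. The electrons move as follows: partner A has taken up 0.04 e of charge at the transition state. On the orbital side, the gap from the HOMO of partner A to the LUMO of partner B at B3LYP-D3(BJ)/def2-SVP, 6.5 eV, is larger than the gap from the HOMO of partner B to the LUMO of partner A at B3LYP-D3(BJ)/def2-SVP, 5.6 eV.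

The whole step ends with a reaction energy in enthalpy between the separate, relaxed molecules of the two sides at ωB97M-V/def2-TZVP//B3LYP-D3(BJ)/def2-SVP in the gas phase that comes to -75.5 kcal/mol. At the geometry level alone the computed climb is a -0.2 kcal/mol barrier in electronic energy above the separated molecules at B3LYP-D3(BJ)/def2-SVP in the gas phase. The value I want to remember is a 5.5 kcal/mol barrier in enthalpy above the separated molecules at ωB97M-V/def2-TZVP//B3LYP-D3(BJ)/def2-SVP in the gas phase. The blind forecast of 10.5 kcal/mol for the barrier in enthalpy above the separated molecules at ωB97M-V/def2-TZVP//B3LYP-D3(BJ)/def2-SVP in the gas phase was 5.0 kcal/mol too high.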